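Question: the diene `C[C:4]1=[CH:2][CH:3]=[CH:7]C1` and the alkene `N#C/[CH:6]=[CH:8]\C#N` can join along an endo and an exo path; what does each path do to the bonds, how high is each barrier, and in what do the two transition states differ?

The fork starts from one pair of molecules. The diene is a ring of five carbon atoms that carries a methyl group on C4, and its conjugated chain runs from C4 through C2 and C3 to C7. The alkene has the double bond C6-C8 with one cyano group on each of its two carbon atoms, both on the same side of the double bond. On both paths the list of bond changes is identical. C4-C6 forms and C7-C8 forms. C4-C2 drops to a single bond, and C3-C7 drops to a single bond. C6-C8 drops to a single bond as well, and C2-C3 rises to a double bond. Written out for the endo path, the reaction is `C[C:4]1=[CH:2][CH:3]=[CH:7]C1.N#C/[CH:6]=[CH:8]\C#N>>C[C@@:4]12C[C@@H:7]([CH:3]=[CH:2]1)[C@@H:8](C#N)[C@H:6]2C#N`. What separates the paths is the name the calculation attaches to the shape of the saddle point, endo or exo, and the stereoisomer that results: the endo product is `C[C@:4]12[CH:2]=[CH:3][C@H:7](C1)[C@@H:8](C#N)[C@H:6]2C#N`, the exo product is `C[C@@:4]12[CH:2]=[CH:3][C@@H:7](C1)[C@@H:8](C#N)[C@H:6]2C#N`. They differ in the configuration at C4 and C7 relative to the two carbon atoms that bear the cyano groups.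

One end of the diene, C4, bears the methyl group, and the other end, C7, bears a hydrogen atom, so the two new bonds are not equivalent by symmetry. Three questions are open. How far have the forming bonds come at each saddle point? How evenly do the six changing bonds move? How high is each barrier from the common zero?

In both transition states the reacting atoms form a ring of six atoms. A word on the measures used: charges are IAO charges and bond orders are Wiberg bond orders in the IAO basis, at B3LYP-D3(BJ)/def2-SVP. On the position along the path, the transition state is early in both paths. For the two new bonds of the endo path, C7-C8 and C4-C6 are about equally far along at the endo transition state. The evenness of all six bond changes is condensed into one index, and here the two saddle points part: the synchronicity at the endo transition state, 0.94, is larger than that at the exo transition state, 0.88. For the remaining descriptors, the two paths are about the same in the mean share of their change in bond order that the two forming bonds have made, the charge on C4, the charge on C7, the charge on C6 and the charge on C8, all at the transition state.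

Now the energies, with the convention stated once: the level is ωB97M-V/def2-TZVP//B3LYP-D3(BJ)/def2-SVP in the gas phase and the energies are given in electronic energy, unless something else is named; a barrier is counted from the separated molecules. Both barriers are counted from the same pair of separated molecules, which allows a direct comparison. The calculation finds that the barrier in electronic energy above the separated molecules at ωB97M-V/def2-TZVP//B3LYP-D3(BJ)/def2-SVP in the gas phase on the endo path, 8.9 kcal/mol, and that on the exo path, 8.8 kcal/mol, are about the same. Stated as a difference, the barrier in electronic energy above the separated molecules at ωB97M-V/def2-TZVP//B3LYP-D3(BJ)/def2-SVP in the gas phase of the exo path and that of the endo path lie 0.1 kcal/mol apart, which counts as about the same.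

How do the two products compare in energy? For the two stereoisomers, the reaction energy in electronic energy between the separate, relaxed molecules of the two sides at ωB97M-V/def2-TZVP//B3LYP-D3(BJ)/def2-SVP in the gas phase on the endo path, -33.2 kcal/mol, and that on the exo path, -32.7 kcal/mol, are about the same.

How do the barriers look at the level at which the geometries were optimised? There, the barrier in electronic energy above the separated molecules at B3LYP-D3(BJ)/def2-SVP in the gas phase on the endo path, 4.6 kcal/mol, and that on the exo path, 4.1 kcal/mol, are about the same.

The verdict on the fork is this: the exo path and the endo path lie too close to name a winner.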